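Which carbon of the double bond in `COCC=C(C)C` bonds to the methyl-bearing carbon of `[CH2-][N+]#CC` when the two molecules join into a ring, and what does each pairing come to in energy?

The answer starts from the labelled structures. In `C[C:3]#[N+:4][CH2-:5]` a chain of three atoms runs from C3, which carries a methyl group, through N4, with its formal positive charge, to the methylene end C5, with its formal negative charge. In `COC[CH:8]=[C:2](C)C` the double bond joins C8, which carries a methoxymethyl group and one hydrogen, to C2, which carries two methyl groups and no hydrogen. Both ends of the chain must find a carbon of the double bond, and the ends are unlike on each side, so there are two ways to pair them.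

The methyl-bearing carbon at unsubstituted carbon path (here and below, "unsubstituted" means only that C8, which does carry the methoxymethyl group, is less substituted than C2) is drawn as `C[C:3]#[N+:4][CH2-:5].COC[CH:8]=[C:2](C)C>>COC[C@H:8]1[C:3](C)=[N:4][CH2:5][C:2]1(C)C`. Here C3-C8 forms and C5-C2 forms, and the product is `COC[C@H:8]1[C:3](C)=[N:4][CH2:5][C:2]1(C)C`, with C2 and its two methyl groups bonded to the methylene carbon C5. The methyl-bearing carbon at substituted carbon path is drawn as `C[C:3]#[N+:4][CH2-:5].COC[CH:8]=[C:2](C)C>>COC[C@H:8]1[CH2:5][N:4]=[C:3](C)[C:2]1(C)C`. Here C3-C2 forms and C5-C8 forms, and the product is `COC[C@H:8]1[CH2:5][N:4]=[C:3](C)[C:2]1(C)C`, with C2 bonded to C3 and the methylene carbon C5 bonded to C8. On either path two bonds form, C3-N4 drops to a double bond, and C8-C2 drops to a single bond. Each product is a five-membered ring with one nitrogen atom and one carbon-nitrogen double bond.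

Four questions stay open. How far has each new bond come at the saddle point of each path? How high is each barrier? Which pairing does the calculation favour, and by how much? Where do the two saddle points differ?

By bond order is meant the Wiberg bond order in the IAO basis, by charge the IAO charge, at B3LYP-D3(BJ)/def2-SVP.

Take the pairing of C3 with C8 and of C5 with C2. C3-C8 has made 23% of its change in bond order at the transition state of the methyl-bearing carbon at unsubstituted carbon path, and C5-C2 has made 23% of its change in bond order. Comparing these two bonds directly, at the transition state of the methyl-bearing carbon at unsubstituted carbon path, C3-C8 and C5-C2 are about equally far along.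

Now take the other pairing, C3 with C2 and C5 with C8. C3-C2 has made 24% of its change in bond order at the transition state of the methyl-bearing carbon at substituted carbon path, and C5-C8 has made 22% of its change in bond order. For this pair of bonds, at the transition state of the methyl-bearing carbon at substituted carbon path, C3-C2 and C5-C8 are about equally far along.

Where do these saddle points stand along their paths? The transition state is early in both paths.

The energies come next. The setting, unless another is named: electronic energy, ωB97M-V/def2-TZVP//B3LYP-D3(BJ)/def2-SVP, the gas phase, with a barrier measured from the separated molecules. Now for the heights of the two saddle points. Going from the methyl-bearing carbon at substituted carbon path to the methyl-bearing carbon at unsubstituted carbon path raises the barrier in electronic energy above the separated molecules at ωB97M-V/def2-TZVP//B3LYP-D3(BJ)/def2-SVP in the gas phase by 1.6 kcal/mol, from 7.9 kcal/mol to 9.5 kcal/mol. The verdict between the two pairings is plain from the calculation: the methyl-bearing carbon at substituted carbon path is favoured over the methyl-bearing carbon at unsubstituted carbon path, of the paths computed.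

What sets the two transition states apart? The ends of the three-atom chain come first. The two paths are about the same in the charge on C3 and the charge on C5, all at the transition state. The carbons of the double bond are the next place to look, and the calculation shows C8 with a charge of -0.18 e at the transition state of the methyl-bearing carbon at unsubstituted carbon path, beside C2 with a charge of -0.01 e. The other pairing shows C8 with a charge of -0.22 e at the transition state of the methyl-bearing carbon at substituted carbon path, beside C2 with a charge of 0.03 e.

Do the two ring products differ in energy as well? The reaction energy in electronic energy between the separate, relaxed molecules of the two sides at ωB97M-V/def2-TZVP//B3LYP-D3(BJ)/def2-SVP in the gas phase on the methyl-bearing carbon at substituted carbon path, -78.6 kcal/mol, is lower than that on the methyl-bearing carbon at unsubstituted carbon path, -77.2 kcal/mol.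

And what do the barriers look like at the level used for the geometries? There, the barrier in electronic energy above the separated molecules at B3LYP-D3(BJ)/def2-SVP in the gas phase on the methyl-bearing carbon at substituted carbon path, 4.7 kcal/mol, and that on the methyl-bearing carbon at unsubstituted carbon path, 5.4 kcal/mol, are about the same.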